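Start at the reactant end of the path, where no bond has begun to change, and read the whole step from its structures: `CC(=O)[C:9]([C:5](C)=[CH2:7])=[N+:1]=[N-:6]>>CC(=O)[C:9]1=[C:5](C)[CH2:7][N:6]=[N:1]1`. The step drawn here, read from left to right, is a 1,5-electrocyclisation of a vinyldiazo compound to a 3H-pyrazole.

What do you have on the left? An open chain, with no ring anywhere in the molecule. Look at C9 and count what it carries. There are three things: an acetyl group, the diazo unit through N1, and C5. The diazo unit is a row of two nitrogens, running from C9 to N1 and on to N6, drawn with a formal positive charge on N1 and a formal negative charge on N6. Now go to the other side of C9. C5 bears a methyl group and a double bond to C7, and C7 is a methylene end with two hydrogens. So you can read a chain of five atoms: N6, N1, C9, C5, C7. Its two terminal atoms are N6 and C7.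

What happens to that chain? One bond forms, and none breaks as drawn. C7-N6 is the new bond, so the chain closes on itself. C5-C9 rises to a double bond. C7-C5 drops to a single bond, and so does C9-N1. Where does that leave you on the right? With a five-membered ring made of C9, C5, C7, N6 and N1. As drawn, it has a double bond between C9 and C5 and a double bond between N1 and N6, and neither formal charge remains.

And what sits on the reacting atoms? Take the new bond's two ends. C7 carries two hydrogens on both sides of the arrow, and N6 carries no group at all. N1, next to N6, bears no group either. The substituents stand on the two carbons between: the methyl group on C5, which is the neighbour of C7, and the acetyl group on C9, which is the neighbour of N1. Neither group is a member of the ring, and the carbon-oxygen double bond of the acetyl group is drawn the same on both sides.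

Energies are electronic, at B3LYP-D3(BJ)/def2-SVP in the gas phase, counted from the minimum at the reactant end of the path; how far a bond has come means the share made of its change in Wiberg bond order between the path's two ends. The step has a barrier of 24.5 kcal/mol and a reaction energy of -6.4 kcal/mol. The saddle point has C7-N6 at 2.16 Å (bond order 0.45). 41%: so far the forming bond has come at the saddle point; over 73 steps of the class, computed alike, the median is 41%, and the middle eight tenths run from 38% to 43%: this step lies inside that span. Up to a reaction energy of -2.4 kcal/mol, their median, these steps make up the half with the lower reaction energies, with saddle points at a median of 39%; the other half at 42%: in this class the bonds have come less far at the saddle points of the steps with the lower reaction energies; this step is of the half with the lower reaction energies. Three classes, computed alike and ordered by their median reaction energies, each with that median and, behind it, the median of how far the bonds have come at its saddle points: 214 steps of the kind a retro-Diels-Alder loss of dinitrogen from the bicyclic adduct of an azine and an alkene: -35.3 kcal/mol, 39%; 399 steps of the kind a 1,3-dipolar cycloaddition of a nitrone to an alkene: -20.2 kcal/mol, 39%; this step's own class, 73 steps: -2.4 kcal/mol, 41%. In this step's class the bonds have come within 3 points of the class's median in eight of ten or more of the steps: so much to allow for on a next step of the class; less far the lower that next step's reaction energy. At the more reliable ωB97M-V/def2-TZVP the median reaction energy for this step's class would be about -9 kcal/mol in place of -2.4 kcal/mol.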